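As drawn, the reactant `C[N+:3](C)([O-:7])[CH2:6]/[CH:9]=[CH:1]/c1ccoc1` has a formally positive nitrogen N3 bearing two methyl groups, the formally negative oxygen O7 and the methylene carbon C6. C6 is joined to C9, C9 is double-bonded to C1, and C1 carries a furan ring. The reaction as drawn is `C[N+:3](C)([O-:7])[CH2:6]/[CH:9]=[CH:1]/c1ccoc1>>C[N:3](C)[O:7][C@H:1](c1ccoc1)[CH:9]=[CH2:6]`. As drawn, from left to right, this step is a [2,3]-Meisenheimer rearrangement of an allylic amine oxide. The bond C1-O7 forms and C6-N3 breaks, while C9-C6 rises to a double bond and C1-C9 drops to a single bond.

From these structures, the forecaster reasoned that a strong carbon-oxygen bond would replace a weaker carbon-nitrogen bond and that the formal charges would vanish. It thought that neutralisation should be the main driving force. The forecaster expected the lost conjugation between alkene and furan ring to cost some energy. It still expected a strongly downhill step. The forecaster argued that partial positive charge should build at C1 and that the furan ring should stabilise it. The forecaster concluded that the barrier should be eased by that stabilisation.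

How high is the barrier, and which number does that word mean? A convention comes first: unless something else is named, an energy here is an electronic energy at ωB97M-V/def2-TZVP on geometries from B3LYP-D3(BJ)/def2-SVP in the gas phase and a barrier is counted from the reactant at its lowest located minimum. The calculation gives a 23.6 kcal/mol barrier at ωB97M-V/def2-TZVP//B3LYP-D3(BJ)/def2-SVP in the gas phase, in electronic energy, above the reactant at its lowest located minimum. The blind forecast of 21.0 kcal/mol for the barrier in electronic energy above the reactant at its lowest located minimum at ωB97M-V/def2-TZVP//B3LYP-D3(BJ)/def2-SVP in the gas phase came out 2.6 kcal/mol too low.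

Several numbers can carry the name of barrier for one saddle point. The first correction brings a 21.9 kcal/mol barrier at ωB97M-V/def2-TZVP//B3LYP-D3(BJ)/def2-SVP in the gas phase, in electronic energy with zero-point energy, above the reactant at its lowest located minimum. Enthalpy comes next, with a 21.9 kcal/mol barrier at ωB97M-V/def2-TZVP//B3LYP-D3(BJ)/def2-SVP in the gas phase, in enthalpy, above the reactant at its lowest located minimum. The step to free energy yields a 21.7 kcal/mol barrier at ωB97M-V/def2-TZVP//B3LYP-D3(BJ)/def2-SVP in the gas phase, in free energy (harmonic, 1 atm), above the reactant at its lowest located minimum. The treatment of low modes after Grimme places the entropy of each vibration between that of a harmonic oscillator and that of a free rotor, the softer the vibration the closer to the rotor, while zero-point energy and enthalpy stay harmonic. That treatment leaves a 21.8 kcal/mol barrier at ωB97M-V/def2-TZVP//B3LYP-D3(BJ)/def2-SVP in the gas phase, in free energy (low modes after Grimme, 1 atm), above the reactant at its lowest located minimum. The other standard state gives a 21.7 kcal/mol barrier at ωB97M-V/def2-TZVP//B3LYP-D3(BJ)/def2-SVP in the gas phase, in free energy (harmonic, 1 M), above the reactant at its lowest located minimum. Its counterpart for the treated low modes is a 21.8 kcal/mol barrier at ωB97M-V/def2-TZVP//B3LYP-D3(BJ)/def2-SVP in the gas phase, in free energy (low modes after Grimme, 1 M), above the reactant at its lowest located minimum.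

Turning to the level of theory, keeping the structures of the saddle point and of the minima on both sides as B3LYP-D3(BJ)/def2-SVP gave them, the barrier in electronic energy above the reactant at its lowest located minimum in the gas phase is 11.8 kcal/mol at B3LYP-D3(BJ)/def2-SVP, 25.7 kcal/mol at M06-2X/def2-TZVP, 15.3 kcal/mol at PBE0-D3(BJ)/def2-SVP and 23.6 kcal/mol at ωB97M-V/def2-TZVP. Two of these values can also be read as shifts. With B3LYP-D3(BJ)/def2-SVP as the reference, M06-2X/def2-TZVP//B3LYP-D3(BJ)/def2-SVP gives a barrier, counted from the reactant at its lowest located minimum, that is 13.9 kcal/mol higher, in electronic energy in the gas phase. Likewise, with B3LYP-D3(BJ)/def2-SVP as the reference, PBE0-D3(BJ)/def2-SVP//B3LYP-D3(BJ)/def2-SVP gives a barrier, counted from the reactant at its lowest located minimum, that is 3.5 kcal/mol higher, in electronic energy in the gas phase.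

The continuum models come last. Going from the gas phase to a conductor-like polarizable continuum model of acetonitrile at B3LYP-D3(BJ)/def2-SVP, in electronic energy, raises the barrier, counted from the reactant at its lowest located minimum, by 5.6 kcal/mol, and going from the gas phase to the SMD (solvation model based on density) continuum model of acetonitrile at B3LYP-D3(BJ)/def2-SVP, in electronic energy, raises the barrier, counted from the reactant at its lowest located minimum, by 4.4 kcal/mol. A second solvent completes the set. Going from the gas phase to a conductor-like polarizable continuum model of toluene at B3LYP-D3(BJ)/def2-SVP, in electronic energy, raises the barrier, counted from the reactant at its lowest located minimum, by 3.0 kcal/mol, and going from the gas phase to the SMD (solvation model based on density) continuum model of toluene at B3LYP-D3(BJ)/def2-SVP, in electronic energy, raises the barrier, counted from the reactant at its lowest located minimum, by 2.2 kcal/mol.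

The step ends with a -12.6 kcal/mol reaction energy at B3LYP-D3(BJ)/def2-SVP in the gas phase, in electronic energy, between the minima at the two ends of the path. The path also has a -11.8 kcal/mol reaction energy at ωB97M-V/def2-TZVP//B3LYP-D3(BJ)/def2-SVP in the gas phase, in electronic energy, between the minima at the two ends of the path. The step further shows a -8.6 kcal/mol reaction energy at ωB97M-V/def2-TZVP//B3LYP-D3(BJ)/def2-SVP in the gas phase, in electronic energy, between the reactant and the product, each at its lowest located minimum. On the balance of the whole step, the blind forecast of -25.0 kcal/mol for the reaction energy in electronic energy between the reactant and the product, each at its lowest located minimum at ωB97M-V/def2-TZVP//B3LYP-D3(BJ)/def2-SVP in the gas phase came out 16.4 kcal/mol too low.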